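Which bonds have to be made and broken between the labelled atoms of `C=C[C:7]#[N+:6][O-:9].CC/[CH:5]=[CH:8]/C=O>>C=C[C:7]1=[N:6][O:9][C@H:8](C=O)[C@H:5]1CC`?

The step drawn here, read from left to right, is a 1,3-dipolar cycloaddition of a nitrile oxide to an alkene.

Two bonds have to be made: C7-C5 and O9-C8. None of the drawn bonds breaks. C7-N6 drops from a triple to a double bond, and C5-C8 drops to a single bond.

What does the nitrile oxide bring to these bonds? Its three reacting atoms are bonded in the row C7, N6, O9. C7 carries a vinyl group and no hydrogen. N6 carries the formal positive charge, and O9, bonded to N6 alone, carries the formal negative charge.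

What does the alkene bring? It is an unsaturated aldehyde whose reacting double bond joins C5 to C8. C5 carries an ethyl group and one hydrogen; C8 carries a formyl group and one hydrogen. The ethyl and formyl groups are drawn trans across that double bond.

Which groups stand outside the change? The vinyl double bond and the carbon-oxygen double bond of the formyl group appear unchanged on both sides of the reaction.

What is new in the product? It has a five-membered ring of C7, N6, O9, C8 and C5. C7 keeps the vinyl group and holds a double bond to N6. N6 and O9 carry no formal charge, and O9 is bonded to C8. C5 and C8 are now ring carbons that keep their ethyl and formyl groups, and each is drawn as a stereocentre with a defined configuration.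

The geometries come from B3LYP-D3(BJ)/def2-SVP; the barriers, electronic energies in the gas phase, count from the separated molecules.

At B3LYP/def2-SVP this step's barrier is 16.3 kcal/mol, at B3LYP-D3(BJ)/def2-SVP 8.9 kcal/mol: a move by -7.4 kcal/mol.

The class's own record, 1,453 steps computed alike: a median move of -7.7 kcal/mol, eight of ten from -9.1 kcal/mol to -6.3 kcal/mol: this step lies inside that span.

Add the class's median to a barrier at B3LYP/def2-SVP: in eight of ten or more of these steps the sum lay within 1.4 kcal/mol of the barrier at B3LYP-D3(BJ)/def2-SVP; on a next step of the class allow for as much.

For this step too the sum came within the allowance: 8.6 kcal/mol, 0.3 kcal/mol from its barrier at B3LYP-D3(BJ)/def2-SVP.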